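Begin at the reactant end of the path, where every bond still stands as drawn, and read the reaction from left to right: `CC(=O)[N-:2][N+:3](C)=[CH2:5].Clc1ccc([C:4]#[CH:8])cc1>>CC(=O)[N:2]1[N:3](C)[CH2:5][C:4](c2ccc(Cl)cc2)=[CH:8]1`. The step drawn here, read from left to right, is a 1,3-dipolar cycloaddition of an azomethine imine to an alkyne.

Take the left side atom by atom. In one partner, N2 carries an acetyl group and a formal negative charge. N2 is bonded to N3, which carries a methyl group and a formal positive charge. N3 is double-bonded to C5, a methylene end with two hydrogens. In the other partner, C4 and C8 are joined by a triple bond; C4 carries the chlorophenyl ring and C8 carries a hydrogen atom.

Now read the right side. You find a five-membered ring made of N2, N3, C5, C4 and C8, with the acetyl group still on N2, the methyl group still on N3 and the chlorophenyl ring still on C4. Both formal charges are gone. The bond between the two nitrogens stands on both sides of the drawing, and the chlorine stays on its ring. Two bonds form: C5-C4 and N2-C8. C5-N3 drops to a single bond, and the triple bond C4-C8 becomes the double bond of the ring. Notice which ends meet: C5 goes to C4, the carbon with the chlorophenyl ring, and N2 goes to C8, the carbon with the hydrogen. Count the neighbours of C5 on the right: N3, C4 and its two hydrogens. Keep your eye on these atoms from here on.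

Before we walk the path, fix the terms: the level is B3LYP-D3(BJ)/def2-SVP in the gas phase, the energies are given in electronic energy and a barrier is counted from the complex of the two partners, unless something else is named. Also, by bond order is meant the Wiberg bond order in the IAO basis.

The path runs in one stage. How high is the barrier? The calculation gives a barrier of 10.2 kcal/mol at B3LYP-D3(BJ)/def2-SVP in the gas phase, in electronic energy, above the complex of the two partners. Beside it stands a barrier of 13.9 kcal/mol at ωB97M-V/def2-TZVP//B3LYP-D3(BJ)/def2-SVP in the gas phase, in electronic energy, above the complex of the two partners. How far have the two forming bonds come at the transition state? At the transition state the two forming bonds stand, on average, at 26% of their change in bond order; under 40% counts as early and over 60% as late, so it is early; the per cent of the stretch measures something else, the place on the way. And where on the path does the transition state lie? 37% of the stretch of the path in which the bonds change lies before the transition state.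

Now look at C5-C4 and N2-C8, the two bonds you are following: at 37% of the stretch of the path in which the bonds change, the electronic energy at B3LYP-D3(BJ)/def2-SVP in the gas phase is 10.2 kcal/mol above the complex of the two partners, with C5-C4 at 2.36 Å (bond order 0.24), N2-C8 at 2.15 Å (0.31). Stay with the same two bonds, C5-C4 and N2-C8, at the next place I want you to see: at 98% of that stretch the energy is -41.7 kcal/mol, with C5-C4 at 1.54 Å (bond order 0.96), N2-C8 at 1.47 Å (1.04). The point at 98% of that stretch is not the path's end: its energy stands 19.9 kcal/mol above the minimum at the product end of the path. In the calculation, the step comes with a -61.6 kcal/mol reaction energy at B3LYP-D3(BJ)/def2-SVP in the gas phase, in electronic energy, between the minima at the two ends of the path.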